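Take this step, and begin with the bonds that have to be made and broken: `C[CH:1]=[C:3](O)O.N[NH:7][CH:5]=O>>C[C@H:1]([C:3](O)(O)[CH:5]=O)[NH:7]N`. Two new bonds form, C3-C5 and C1-N7. One bond breaks, N7-C5. And C3-C1 drops to a single bond.

Can you see what that does to the atoms? Read the two sides against each other. On the left, C1 carries a methyl group and C3 carries two hydroxyl groups, while N7 holds an amino group and the formyl carbon C5. On the right, C3 carries the two hydroxyl groups and C5, and C1 carries the methyl group and N7. So the formyl group has changed partner, from N7 to C3, and N7, with its amino group, is now bonded to C1.

Which atoms are involved at the saddle point? There the reacting atoms C1, C3, C5 and N7 form a ring of four atoms. That saddle point and the minima on both sides were optimised at B3LYP-D3(BJ)/def2-SVP in the gas phase, and every other level you meet today is a single point on those geometries.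

How high is the barrier for this step? And how far does that number differ from one level to another? Before we answer, the level is B3LYP-D3(BJ)/def2-SVP in the gas phase and the energies are given in electronic energy, unless something else is named; a barrier is counted from the separated molecules.

Take the shifts ahead of the barriers. Stay with the basis set of the geometry's own level, and in electronic energy in the gas phase, the change from B3LYP-D3(BJ)/def2-SVP to B3LYP/def2-SVP//B3LYP-D3(BJ)/def2-SVP raises the barrier, counted from the separated molecules, by 7.3 kcal/mol. Next come two levels that share a basis set of their own. For one of them, in electronic energy in the gas phase, the change from B3LYP-D3(BJ)/def2-SVP to M06-2X/def2-TZVP//B3LYP-D3(BJ)/def2-SVP raises the barrier, counted from the separated molecules, by 6.0 kcal/mol. For the other, in electronic energy in the gas phase, the change from B3LYP-D3(BJ)/def2-SVP to ωB97M-V/def2-TZVP//B3LYP-D3(BJ)/def2-SVP raises the barrier, counted from the separated molecules, by 4.3 kcal/mol.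

So what do the barriers themselves come to? The step has a barrier in electronic energy above the separated molecules at B3LYP-D3(BJ)/def2-SVP in the gas phase that comes to 46.6 kcal/mol. Next stands a barrier in electronic energy above the separated molecules at B3LYP/def2-SVP//B3LYP-D3(BJ)/def2-SVP in the gas phase that comes to 53.9 kcal/mol. Then comes a barrier in electronic energy above the separated molecules at M06-2X/def2-TZVP//B3LYP-D3(BJ)/def2-SVP in the gas phase that comes to 52.5 kcal/mol. The list closes with a barrier in electronic energy above the separated molecules at ωB97M-V/def2-TZVP//B3LYP-D3(BJ)/def2-SVP in the gas phase that comes to 50.8 kcal/mol.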